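I start with what is drawn. The reactant is `c1ccc(O[C@H:2]([CH2:4][CH:5]=[CH2:6])[CH:9]=[CH2:3])cc1`. C2 carries the phenoxy oxygen, a hydrogen, the vinyl group C9, C3 and the allyl chain that begins at C4. Both alkenes end in a methylene carbon, C3 and C6. The product is `c1ccc(O/[CH:2]=[CH:9]/[CH2:3][CH2:6][CH:5]=[CH2:4])cc1`. I map the change. C6-C3 forms. C4-C2 breaks. C2-C9 rises to a double bond, and C5-C4 rises to a double bond. C9-C3 drops to a single bond, and C6-C5 drops to a single bond. The reacting atoms make a ring of six atoms at the saddle point, and its shape is a chair.

How high is the climb? The forecaster reasoned that an oxygen on C2 should weaken the breaking bond and should steady whatever character develops at C2. It thought a neutral aryloxy group a weak accelerator, so the barrier was expected to lie somewhat under that of the bare parent diene. For the reaction energy, the forecaster argued that a disubstituted trans alkene should be the better pattern. It reasoned that the oxygen lone pair would conjugate with the new double bond, so the product should come out the more stable side.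

Now I need a convention: unless something else is named, an energy here is an electronic energy at ωB97M-V/def2-TZVP on geometries from B3LYP-D3(BJ)/def2-SVP in the gas phase, and a barrier is counted from the reactant at its lowest located minimum. For this saddle point the calculation finds a barrier of 39.0 kcal/mol in electronic energy above the reactant at its lowest located minimum at ωB97M-V/def2-TZVP//B3LYP-D3(BJ)/def2-SVP in the gas phase. On the height of the climb, the blind forecast of 30.0 kcal/mol for the barrier in electronic energy above the reactant at its lowest located minimum at ωB97M-V/def2-TZVP//B3LYP-D3(BJ)/def2-SVP in the gas phase lies 9.0 kcal/mol under the calculated value. The blind forecast of -6.0 kcal/mol for the reaction energy in electronic energy between the separate, relaxed molecules of the two sides at ωB97M-V/def2-TZVP//B3LYP-D3(BJ)/def2-SVP in the gas phase lies 4.8 kcal/mol under the calculated value.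

Next I change the kind of energy, one step at a time. With zero-point energy I get a barrier of 38.3 kcal/mol in electronic energy with zero-point energy above the reactant at its lowest located minimum at ωB97M-V/def2-TZVP//B3LYP-D3(BJ)/def2-SVP in the gas phase. For the enthalpy, going from electronic energy to enthalpy at B3LYP-D3(BJ)/def2-SVP in the gas phase lowers the barrier, counted from the reactant at its lowest located minimum, by 1.5 kcal/mol. The harmonic free energy comes next, as a barrier of 39.8 kcal/mol in free energy (harmonic, 1 atm) above the reactant at its lowest located minimum at ωB97M-V/def2-TZVP//B3LYP-D3(BJ)/def2-SVP in the gas phase. I switch the standard state and read a barrier of 39.8 kcal/mol in free energy (harmonic, 1 M) above the reactant at its lowest located minimum at ωB97M-V/def2-TZVP//B3LYP-D3(BJ)/def2-SVP in the gas phase. One treatment of the entropy is still open. After Grimme, each vibration's entropy is set between that of a harmonic oscillator and that of a free rotor, closer to the rotor the softer the vibration, while zero-point energy and enthalpy stay harmonic. That treatment leaves a barrier of 39.3 kcal/mol in free energy (low modes after Grimme, 1 atm) above the reactant at its lowest located minimum at ωB97M-V/def2-TZVP//B3LYP-D3(BJ)/def2-SVP in the gas phase.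

One question is left: from where do I count? Counting from the other starting point, the computed path shows a barrier of 37.9 kcal/mol in electronic energy above the minimum at the reactant end of the path at ωB97M-V/def2-TZVP//B3LYP-D3(BJ)/def2-SVP in the gas phase.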